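Student: For `COC1[CH2:1][N:5](C)[CH2:7]1>>COC1[CH-:1][N+:5](C)=[CH:7]1.[H][H]`, which bonds have to change, what does the barrier come to in two kinds of calculation, and what do I allow for on a next step of the same sort?

Tutor: H1-H7 is the bond to make; C1-H1 and C7-H7 are the bonds to break. The bonds that change in this step: a hydrogen-hydrogen bond forms, two carbon-hydrogen bonds break and a carbon-nitrogen single bond becomes a double bond; the members of its class, steps that start from one molecule, drawn from two public data sets and recomputed here, share this pattern. Of a structure only the changing bonds, and which of them have an atom in common, decide on membership; 7 non-hydrogen atoms is the largest member's size. Take the reactant, `COC1[CH2:1][N:5](C)[CH2:7]1`, a saturated ring of four atoms: the nitrogen N5, the two carbons C1 and C7 bonded to it, and a third carbon that links C1 and C7. N5 carries a methyl group, which makes the reactant a tertiary amine. The third ring carbon carries a methoxy group and one hydrogen. C1 and C7 are methylene carbons, each with two hydrogens: H1 is one of the pair on C1, and H7 is one of the pair on C7. C1 and C7 share no bond. H1 and H7 end up in one molecule of dihydrogen, `[H][H]`. What is new in `COC1[CH:7]=[N+:5](C)[CH-:1]1` is the double bond: N5-C7 rises to a double bond, N5 bears a formal positive charge, C1 bears a formal negative charge and one hydrogen, and C7 bears one hydrogen. Gas phase, electronic energies, barriers from the minimum at the reactant end of the path; the geometries come from B3LYP-D3(BJ)/def2-SVP. At B3LYP-D3(BJ)/def2-SVP this step's barrier is 77.7 kcal/mol, at ωB97M-V/def2-TZVP 81.9 kcal/mol: a move by +4.2 kcal/mol. Eight of ten of the 49 steps of its class computed alike show a move between +6.3 kcal/mol and +10.4 kcal/mol, with a median of +8.4 kcal/mol: this step lies under the lower end of that span. What carries over to a next step computed alike is the barrier at B3LYP-D3(BJ)/def2-SVP plus the class's median, with an allowance of 2.1 kcal/mol, as an estimate of the barrier at ωB97M-V/def2-TZVP: the sum lay that near in eight of ten or more of the steps counted. For this step the sum of 77.7 kcal/mol and the median is 86.1 kcal/mol; the barrier at ωB97M-V/def2-TZVP is 81.9 kcal/mol, 4.2 kcal/mol away, outside the allowance; without the median the distance is 4.2 kcal/mol. This step is itself among the 49 steps counted.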